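`C[S@:2](=[N:4]S(=O)(=O)CC#N)[C:9](C)(C)[CH3:3]`

We start where the forecaster started, with the drawing on the board and the five atoms S2, N4, H3, C3 and C9 that it pictured at work: `C[S@:2](=[N:4]S(=O)(=O)CC#N)[C:9](C)(C)[CH3:3]>>C[S:2][NH:4]S(=O)(=O)CC#N.C[C:9](C)=[CH2:3]`. The step drawn here, read from left to right, is a syn elimination of a sulfilimine over five centres, the nitrogen taking the beta hydrogen, giving an alkene and a sulfenamide. Let us read the left side slowly. S2 carries a methyl group and the tert-butyl carbon C9, and it is doubly bonded to N4. N4 carries the sulfonyl group with its cyanomethyl substituent. H3 is bonded to C3, one of the methyl carbons on C9. In the same step H3-N4 forms, H3-C3 and C9-S2 break, S2-N4 drops to a single bond, and C3-C9 rises to a double bond.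

The forecaster reasoned that the tertiary carbon C9 would stabilise developing positive character through its two methyl groups. It reasoned that a sulfur-carbon bond to a tertiary centre would be weak, so C9-S2 should be considerably stretched at the saddle point. The forecaster expected the sulfonyl group to lower the basicity of N4, and it reasoned that proton transfer to N4 would be less advanced. The forecaster pictured H3 between C3 and N4. The forecaster judged that the easy loosening at C9 and the reduced basicity of N4 would pull against each other in the barrier. The forecaster inferred a value for that barrier and a length each for H3-N4 and C9-S2. The forecaster concluded that bond breaking and bond forming would each be partly advanced, and that the transition state would be central.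

Now we go to the calculation, and we take the breaking sulfur-carbon bond to begin with. The reactant has C9-S2 at 1.88 Å at the reactant end of the path, and the optimised saddle point has C9-S2 at 2.57 Å at the transition state. The forecast of 2.35 Å for C9-S2 was 0.22 Å too short.

We cross the board to the hydrogen. The saddle point has H3-N4 at 1.51 Å, and the path ends with H3-N4 at 1.03 Å at the product end of the path. The blind forecast of 1.35 Å for H3-N4 at the transition state was 0.16 Å too short. The bond that hydrogen leaves goes from H3-C3 at 1.10 Å at the reactant end of the path to H3-C3 at 1.22 Å at the transition state. The same structure has an angle H3-C3-C9-S2 of -1° at the transition state.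

Lengths alone leave us without a common scale for these bonds. Bond orders are Wiberg bond orders in the IAO basis and charges are IAO charges, at B3LYP-D3(BJ)/def2-SVP. At the saddle point we write down H3-N4 with a bond order of 0.28 at the transition state, H3-C3 with a bond order of 0.61 and C9-S2 with a bond order of 0.33. Beside them goes C3-C9 with a bond order of 1.29. How far has each bond come? H3-N4 has covered 33% of the way to its product bond order, and H3-C3 has covered 38% of the way to its product bond order. C9-S2 has covered 62% of the way to its product bond order. The three forming and breaking bonds have made 45% of their change in bond order on average. The blind forecast that the transition state would be central holds: the saddle point is central.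

What about the sequence along the way? The path runs in one stage, and along the path H3-C3 and H3-N4 change together. At the transition state, C9-S2 is further along than H3-C3, and at the transition state, C9-S2 is further along than H3-N4. We also look at the charges on the two heteroatoms. S2 goes from a charge of 0.82 e on S2 at the reactant end of the path to a charge of 0.43 e on S2 at the transition state. N4 goes from a charge of -0.98 e on N4 at the reactant end of the path to a charge of -0.86 e on N4 at the transition state.

That leaves the energies, and we fix the setting, unless another is named: electronic energy, ωB97X-D/def2-SVP//B3LYP-D3(BJ)/def2-SVP, the gas phase, with a barrier measured from the reactant at its lowest located minimum. Between the two sides of the drawing the calculation places a reaction energy of 4.0 kcal/mol at ωB97X-D/def2-SVP//B3LYP-D3(BJ)/def2-SVP in the gas phase, in electronic energy, between the separate, relaxed molecules of the two sides. We try a polar medium on the board as well. Going from the gas phase to a conductor-like polarizable continuum model of acetonitrile at B3LYP-D3(BJ)/def2-SVP, in electronic energy, moves the barrier, counted from the reactant at its lowest located minimum, by 0.8 kcal/mol: the two values count as about the same. Now the height of the climb. Keeping the structures of the saddle point and of the minima on both sides as B3LYP-D3(BJ)/def2-SVP gave them, the barrier in electronic energy above the reactant at its lowest located minimum in the gas phase is 21.8 kcal/mol at B3LYP-D3(BJ)/def2-SVP, 25.6 kcal/mol at B3LYP-D3(BJ)/def2-TZVP, 28.5 kcal/mol at M06-2X/6-311+G(d,p), 30.7 kcal/mol at M06-2X/6-31G(d) and 27.1 kcal/mol at ωB97X-D/def2-SVP. The blind forecast of 26.0 kcal/mol for the barrier in electronic energy above the reactant at its lowest located minimum at ωB97X-D/def2-SVP//B3LYP-D3(BJ)/def2-SVP in the gas phase was 1.1 kcal/mol too low, which counts as a hit.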